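The forecaster's first thought, on seeing `[H]/N=[CH:8]\[N:6]=[C:1](N)[NH2:2]`, was that the four reacting atoms would close up into a small ring. I start there too, but only with what is drawn. In the reactant, C1 bears the amino nitrogen N2 and is doubly bonded to N6. N6 is singly bonded to C8. In the products, `N[C:1]#[N:6]` and `[H]/N=[CH:8]\[NH2:2]`, N2 sits on C8 and N6 stays with C1. So N2-C8 forms, C8-N6 breaks, and C1-N2 breaks. I commit to that list and move on.

Now the forecast, retold. The forecaster reasoned that the conjugation of the reactant would be given up in part at the saddle point. It reasoned that N2 would have to turn its lone pair toward C8, and that this should twist the amino group out of conjugation with C1. The forecaster thought a small ring would add a further cost. The forecaster compared the step with other four-centre exchanges and guessed a barrier of their kind.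

Next the geometry it pictured. The forecaster argued that C8 could accept N2 as in an addition. It expected C8 to carry four substituents for a while, so C8-N6 should be only a little stretched. The forecaster pictured N2 as ammonium-like, and it reasoned that C1 would take on nitrile-like character. It therefore expected C1-N2 to be clearly stretched. One breaking bond stretched and the other hardly so: from that the forecaster judged the transition state to be central.

That is the forecast. I turn to the calculation.

Bond orders (Wiberg, IAO basis) and IAO charges are ours, at B3LYP-D3(BJ)/def2-SVP on the geometries of the RGD1 data set. The saddle point and the energies are that set's own: electronic energies at B3LYP-D3/TZVP in the gas phase, each side as the set optimised it, each molecule on its own. The set assigned the saddle point to this reaction with a trained classifier, and it reports no path followed from it at a DFT level.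

I take the geometry before anything else. The reacting atoms form a ring of four atoms at the saddle point. The new bond I note briefly: the optimised structure has an N2-C8 distance of 1.63 Å at the transition state. Then the bond between C8 and N6, where the saddle point shows a C8-N6 distance of 2.02 Å. On that length: the forecast of 1.50 Å for C8-N6 is 0.52 Å shorter than the calculated value. I write that down and go to the other breaking bond. The computed structure has a C1-N2 distance of 1.55 Å. The forecast of 1.75 Å for C1-N2 is 0.20 Å longer than the calculated value. Setting the two breaking bonds side by side, C1-N2 at the transition state, 1.55 Å, is shorter than C8-N6, 2.02 Å.

Lengths are one reading. Bond orders are another, so I check them. For the same pair, the bond order of C1-N2 at the transition state, 0.76, is larger than that of C8-N6, 0.37. The bond that remains between C1 and N6 comes with a C1-N6 bond order of 2.04 at the transition state.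

How far has each bond changed at this one picture? For the two breaking bonds: C8-N6 stands at 68% of its change in bond order, and C1-N2 stands at 34% of its change in bond order. For the forming bond, N2-C8 stands at 61% of its change in bond order. N2-C8 is further along than C1-N2 at the transition state. I also want a single figure for the three: on average the three forming and breaking bonds stand at 55% of their change in bond order at the transition state. Beside it stands a synchronicity of 0.81 at the transition state. As to where the saddle point lies between the two sides, the blind forecast that the transition state would be central holds: the transition state is central.

The energies come now. I take the two sides before the height. The fragmentation carries a 19.6 kcal/mol reaction energy. For the way back, the data set has a reverse barrier of 56.7 kcal/mol above the separate products. What remains is the forward climb, and it comes out as a barrier of 76.3 kcal/mol above the reactant. For this height, the blind forecast of 56.0 kcal/mol for the barrier lies 20.3 kcal/mol under the calculated value.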